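The step `C[C:1](=O)[O:3][N-:5][C:8](=[O:2])[C:7](C)(C)c1ccoc1>>C[C:1](=O)[O-:3].C[C:7](C)(c1ccoc1)[N:5]=[C:8]=[O:2]` demands three changes of drawn connectivity: C7-N5 forms, C7-C8 breaks and N5-O3 breaks. As drawn, from left to right, this step is a Lossen rearrangement of an O-acyl hydroxamate anion to an isocyanate and a carboxylate ion. In the reactant, N5 carries the negative charge and stands between C8 and O3. C8 is a carbonyl carbon with O2 as its oxygen, and C7 bears two methyl groups and a furan ring. O3 is also bound to C1, the carbonyl carbon of an acetyl group. C7 thus has to pass from C8 to N5 with its three other substituents still on it, and O3 leaves with C1 as a carboxylate ion. In the product, C8-N5 rises to a double bond, and C8 stands in the isocyanate group between N5 and O2.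

How high does the saddle point of this change stand above the reactant? What becomes of that height when other kinds of energy replace the electronic energy? What becomes of it when the same structures are taken to other levels of theory? And where does the path end relative to its start?

Here the level is ωB97M-V/def2-TZVP//B3LYP-D3(BJ)/ma-def2-SVP (with p functions on hydrogen) in a conductor-like polarizable continuum model of water, energies are told in electronic energy and a barrier is measured from the reactant at its lowest located minimum, save where something else is named; the geometries were optimised in that medium too. For the bare electronic energy, the calculation finds a 30.5 kcal/mol barrier at ωB97M-V/def2-TZVP//B3LYP-D3(BJ)/ma-def2-SVP (with p functions on hydrogen) in a conductor-like polarizable continuum model of water, in electronic energy, above the reactant at its lowest located minimum. Zero-point energy is the first term to enter the count, and the saddle point then stands at a 27.7 kcal/mol barrier at ωB97M-V/def2-TZVP//B3LYP-D3(BJ)/ma-def2-SVP (with p functions on hydrogen) in a conductor-like polarizable continuum model of water, in electronic energy with zero-point energy, above the reactant at its lowest located minimum. Enthalpy is the next kind, with a 28.3 kcal/mol barrier at ωB97M-V/def2-TZVP//B3LYP-D3(BJ)/ma-def2-SVP (with p functions on hydrogen) in a conductor-like polarizable continuum model of water, in enthalpy, above the reactant at its lowest located minimum. Free energy comes after it, and the harmonic treatment gives a 26.6 kcal/mol barrier at ωB97M-V/def2-TZVP//B3LYP-D3(BJ)/ma-def2-SVP (with p functions on hydrogen) in a conductor-like polarizable continuum model of water, in free energy (harmonic, 1 atm), above the reactant at its lowest located minimum. The treatment of low modes after Grimme gives each vibration an entropy between that of a harmonic oscillator and that of a free rotor, the softer the vibration the closer to the rotor, while zero-point energy and enthalpy stay harmonic. Applied to this saddle point, it yields a 26.9 kcal/mol barrier at ωB97M-V/def2-TZVP//B3LYP-D3(BJ)/ma-def2-SVP (with p functions on hydrogen) in a conductor-like polarizable continuum model of water, in free energy (low modes after Grimme, 1 atm), above the reactant at its lowest located minimum. The remaining item is the standard state, and the two free energies there are a 26.6 kcal/mol barrier at ωB97M-V/def2-TZVP//B3LYP-D3(BJ)/ma-def2-SVP (with p functions on hydrogen) in a conductor-like polarizable continuum model of water, in free energy (harmonic, 1 M), above the reactant at its lowest located minimum and a 26.9 kcal/mol barrier at ωB97M-V/def2-TZVP//B3LYP-D3(BJ)/ma-def2-SVP (with p functions on hydrogen) in a conductor-like polarizable continuum model of water, in free energy (low modes after Grimme, 1 M), above the reactant at its lowest located minimum.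

The kinds of energy can also be compared at the level used to optimise the structures. The barrier, counted from the reactant at its lowest located minimum, falls by 2.8 kcal/mol when electronic energy with zero-point energy takes the place of electronic energy at B3LYP-D3(BJ)/ma-def2-SVP (with p functions on hydrogen) in a conductor-like polarizable continuum model of water, and the barrier, counted from the reactant at its lowest located minimum, falls by 2.2 kcal/mol when enthalpy takes the place of electronic energy at B3LYP-D3(BJ)/ma-def2-SVP (with p functions on hydrogen) in a conductor-like polarizable continuum model of water. The barrier, counted from the reactant at its lowest located minimum, falls by 3.9 kcal/mol when free energy (harmonic, 1 atm) takes the place of electronic energy at B3LYP-D3(BJ)/ma-def2-SVP (with p functions on hydrogen) in a conductor-like polarizable continuum model of water, and the barrier, counted from the reactant at its lowest located minimum, falls by 3.6 kcal/mol when free energy (low modes after Grimme, 1 atm) takes the place of electronic energy at B3LYP-D3(BJ)/ma-def2-SVP (with p functions on hydrogen) in a conductor-like polarizable continuum model of water.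

The structures stay fixed when the level of theory is varied. One set of structures, the saddle point and the minima on both sides as optimised at B3LYP-D3(BJ)/ma-def2-SVP (with p functions on hydrogen), gives a barrier in electronic energy above the reactant at its lowest located minimum in a conductor-like polarizable continuum model of water of 24.0 kcal/mol at B3LYP-D3(BJ)/ma-def2-SVP (with p functions on hydrogen), 21.1 kcal/mol at B3LYP-D3(BJ)/def2-TZVP, 27.0 kcal/mol at PBE0-D3(BJ)/def2-TZVP, 29.4 kcal/mol at ωB97X-D/def2-TZVP and 30.5 kcal/mol at ωB97M-V/def2-TZVP.

Where does the step lead? The path has a reaction energy of -37.2 kcal/mol at B3LYP-D3(BJ)/ma-def2-SVP (with p functions on hydrogen) in a conductor-like polarizable continuum model of water, in electronic energy, between the minima at the two ends of the path. It also has a reaction energy of -32.5 kcal/mol at ωB97M-V/def2-TZVP//B3LYP-D3(BJ)/ma-def2-SVP (with p functions on hydrogen) in a conductor-like polarizable continuum model of water, in electronic energy, between the minima at the two ends of the path.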